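How high is the barrier for closing this ring? The step as drawn: `c1ccccc1-c1nnc([c:1]c1-c1occc1)OC[CH:4]=[CH2:7]>>[CH:4]1COc2[c:1](c(c(nn2)-c2ccccc2)-c2occc2)[CH2:7]1`. In kind, the step is an attack of an aryl radical on an allyl group that makes a six-membered ring.

Reading the reactant: the nitrogen ring is six-membered, with its two nitrogens adjacent. In that ring, C1 carries neither hydrogen nor substituent. On one side of C1 stands the ring carbon that bears the oxygen of the allyl group. On the other stands the ring carbon that bears the furan ring, and the next carbon along carries the phenyl group. The oxygen is joined to a methylene group, the methylene group to C4, and C4 is double-bonded to the terminal carbon C7.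

In the product C7 is bonded to C1. The new ring is six-membered, and it holds the oxygen and the methylene group. C7-C1 is the new bond, nothing breaks, and C7-C4 becomes single. C4 is drawn as the radical centre in the product.

How long is C7-C1 at the saddle point, and what has happened to C7-C4 there? For C7-C1, the calculation yields C7-C1 measuring 2.30 Å at the transition state and a C7-C1 distance of 1.51 Å at the product end. For C7-C4, the optimised structures have C7-C4 at 1.32 Å at the reactant end, a C7-C4 distance of 1.34 Å at the transition state and a C7-C4 distance of 1.49 Å at the path's product end.

Now the energies: the measure is gas-phase electronic energy, from the starting minimum. Both geometries and energies rest on OrbMol v2, a neural network potential. Back to the opening question: this ring closure has a barrier of 7.1 kcal/mol. And the overall balance of the step? The computed figure is a reaction energy of -36.7 kcal/mol from one end of the path to the other. The barrier belongs to one initial conformer. The potential imitates ωB97M-V in def2-TZVPD.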